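Start from the drawing, `C[C:4](N)([CH:6]=O)[NH:8][CH:1]=O>>[H]/[N:8]=[C:4](\C)N.O=[CH:1][CH:6]=O`: C4 carries a methyl group and an amino group, and its other two bonds run to C6 and N8. C6 is the carbon of an aldehyde group, and N8 is an amide nitrogen with one hydrogen, acylated by the formyl carbon C1. In this step, as in every member of its class, a carbon-carbon bond forms, a carbon-carbon bond breaks, a carbon-nitrogen bond breaks and a carbon-nitrogen single bond becomes a double bond; the members are steps that start from one molecule, all from two public data sets and recomputed here. Of a structure only the changing bonds, and which of them have an atom in common, decide on membership; 10 non-hydrogen atoms is the largest member's size.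

The reactant is one open-chain molecule with no ring as drawn, and C4 holds two nitrogens: the amino nitrogen and N8. It also holds two carbons, the methyl carbon and C6. The two formyl carbons, C6 and C1, are linked in the reactant through C4 and N8, with no bond of their own between them. Four bonds change among these atoms. C6-C1 forms, joining the two formyl carbons. C4-C6 breaks, so the aldehyde group is cut from C4. N8-C1 breaks, and the amide link is gone. C4-N8 rises to a double bond. At the saddle point the reacting atoms C1, C6, C4 and N8 form a ring of four atoms. Two molecules come out of one. The first is an amidine, with its new double bond between C4 and N8, and C4 now bears three groups: methyl, amino and the imine nitrogen N8. The second is glyoxal, a dialdehyde whose only carbon-carbon bond is the new one, C6-C1.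

In this class one molecule passes through the saddle point; its barriers here are measured from the minimum at the reactant end of the path, at B3LYP-D3(BJ)/def2-SVP, on that level's own geometries and harmonic frequencies, the gas ideal at 1 atm, 298.15 K. Three terms lead from the electronic barrier to the free energy of activation: zero-point energy, thermal enthalpy, and minus the temperature times the entropy, each as a change. A correction of -1.7 kcal/mol leads from this step's barrier of 62.3 kcal/mol in electronic energy to 60.6 kcal/mol in free energy. 151 steps counted for the class: a median correction of -3.0 kcal/mol, four in five between -4.1 kcal/mol and -1.5 kcal/mol; this step's correction lies inside that range. An estimate for a further step of the class: its electronic barrier with 3.0 kcal/mol taken off, give or take 1.5 kcal/mol; at least four counted steps in five bear that out. For this step the median correction gives 59.3 kcal/mol, the computed barrier 60.6 kcal/mol: a gap of 1.3 kcal/mol, inside the margin.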